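The starting material is a crotonate ester of hydroxylamine: a methyl-capped alkene joined to a carbonyl group whose single-bonded oxygen carries an amino group. The product is a ketene with the aminooxy group on the carbon next to the methyl group.

`C/[CH:1]=[CH:5]/[C:2](=[O:4])[O:3]N>>C[C@@H:1]([O:3]N)[CH:5]=[C:2]=[O:4]`

As drawn, C1-O3 forms and C2-O3 breaks.

Bond by bond, the Wiberg order (IAO basis, at B3LYP-D3(BJ)/def2-SVP) at the reactant end of the path, then at the transition state, then at the product end: C1-O3 0.02, 0.50, 0.95; C2-O3 1.06, 0.58, 0.01; C5-C1 1.85, 1.24, 0.96; C2-C5 1.04, 1.39, 1.73; C2-O4 1.73, 1.83, 2.04.

Over the bonds that form or break (C1-O3 and C2-O3), and not over those that only change their order, the synchronicity at the transition state comes to 0.94; at 1 all of them would have gone through the same share of their change in bond order.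

Again reactant end, transition state, product end of the path: the labelled atoms' IAO charges, at B3LYP-D3(BJ)/def2-SVP, in e: C1 -0.06, 0.12, 0.14; C5 -0.21, -0.38, -0.38; C2 0.49, 0.44, 0.43; O3 -0.26, -0.27, -0.33; O4 -0.46, -0.40, -0.29.

C5 is the alkene carbon bonded directly to the carbonyl carbon, and in the product it is the ketene carbon that bears a hydrogen; the largest shift toward negative charge among the labelled atoms on the way to the transition state is C5's: 0.17 e.

C1 is the alkene carbon that carries the methyl group, the atom at which the aminooxy oxygen arrives; on the way to the transition state C1 has become more positive by 0.18 e: the largest such shift among the labelled atoms.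

By the transition state the larger part of the shift in charge on the labelled atoms has taken place.

Reactant end of the path, transition state, product end: in that order, the sum of the Wiberg orders of the changing bonds that end at one atom: C5 (C5-C1 and C2-C5): 2.89, 2.63, 2.69, the transition state's neither the lowest nor the highest of the three by as much as 0.10; C1 (C1-O3 and C5-C1): 1.87, 1.74, 1.91, the transition state's the lowest of the three.

For this hop of the aminooxy group from the carbonyl carbon to the methyl-bearing carbon the calculation gives a barrier of 58.5 kcal/mol in electronic energy above the minimum at the reactant end of the path at ωB97M-V/def2-TZVP//B3LYP-D3(BJ)/def2-SVP in the gas phase.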